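Notes to self, one step only: `COC(=O)COc1cc[n:5]cc1-c1cc2ccccc2cc1.C=C[CH2:2][Br:6]>>C([CH2:2][n+:5]1cc(c(cc1)OCC(=O)OC)-c1ccc2c(cccc2)c1)=C.[Br-:6]`

Reading the drawing: N5 sits in a six-membered ring and carries no substituent in the substrate. Both ring carbons bonded to N5 bear hydrogen. The next carbon round on one side bears the naphthalene unit, and the ring carbon para to N5 bears the oxygen chain that finishes in the methyl ester. C2 is a methylene carbon with bromine on one side and a vinyl group on the other.

As drawn, the step is a substitution of halide by the ring nitrogen of a pyridine-type heteroarene.

In the product N5 carries the allyl group and a formal positive charge, and bromine stands alone as bromide. So two bonds change: N5-C2 forms and C2-Br6 breaks, in the same step. What I want to know: how long are these two bonds at the transition state, how far has each one changed there, which partner gives electrons, and how large is the barrier?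

Reference lengths for the two bonds: the calculation yields C2-Br6 measuring 1.96 Å at the reactant end of the path and N5-C2 measuring 1.48 Å at the product end of the path. The computed saddle point has N5-C2 measuring 1.92 Å and C2-Br6 at 2.61 Å at the saddle.

How far has each bond changed? One convention for these notes: GFN2-xTB gave both the charges and the Wiberg bond orders. The forming bond has an N5-C2 bond order of 0.38 in the transition state, beside a C2-Br6 bond order of 0.41.

Which partner gives electrons? In the calculation, the substrate has given up charge at the saddle point, and the allyl bromide has taken up charge at the saddle point.

Now the height.

The energies and coordinates come from a neural network potential, OrbMol v2. For the energies, the scale is gas-phase electronic energy, from the separated molecules, where nothing else is named. This step comes out with a 24.6 kcal/mol barrier. The path started from one starting conformer. The potential was trained to match ωB97M-V/def2-TZVPD.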